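Trust nothing that the drawing does not show, so start from the drawing: `C[C@]1(c2ccc(F)cc2)C[C@@H:2]2[C:7](=O)[O:8][C@H:9]1[CH:5]=[CH:1]2>>O=[C:7]=[O:8].C[C@]1(c2ccc(F)cc2)C[CH:2]=[CH:1][CH:5]=[CH:9]1`.

As drawn, from left to right, this step is a retro-Diels-Alder loss of carbon dioxide from the bicyclic adduct of a 2-pyrone and an alkene.

C9 bears O8 and is bonded to a quaternary carbon that carries a methyl group and a fluorophenyl group. C2 bears the carbonyl carbon C7 and is joined through a methylene group to that same quaternary carbon. C7, with its carbonyl oxygen, and O8 bridge C2 and C9. C5 is bonded to C9, C1 is bonded to C2, and C1 and C5 share the double bond of the reactant; each of the two carries only hydrogen. As drawn, C2-C7 and C9-O8 break, and C7 leaves with O8 and the carbonyl oxygen as carbon dioxide. C2-C1, C5-C9 and C7-O8 rise to double bonds, and C1-C5 drops to a single bond.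

From these structures one would expect a single transition state and no intermediate along the way. The forecaster reasoned that the two breaking bonds would differ. It reasoned that the lone pairs on O8 and the carbonyl on C7 would assist the cleavage of C9-O8. The forecaster argued that C2-C7 would lag until the forming diene could stabilise the character developing on C2. The forecaster expected a transition state midway along the stretching coordinates, since the step should be exothermic. It judged that the quaternary carbon would be a spectator and that it would affect the barrier little.

Before trusting any number, note that what follows is electronic energy at B3LYP-D3(BJ)/def2-SVP in the gas phase wherever nothing else is named, with each barrier counted from the minimum at the reactant end of the path. For the bonds, the bond orders are of Wiberg's kind, in the IAO basis and the charges are IAO charges.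

What values do C2-C7 and C9-O8 carry at the near edge of the stretch? 1% into the stretch of the path in which the bonds change, the electronic energy at B3LYP-D3(BJ)/def2-SVP in the gas phase stands at 9.3 kcal/mol above the minimum at the reactant end of the path; C2-C7 is 1.52 Å long (bond order 0.92), C9-O8 is 1.62 Å long (0.82).

Where does the transition state lie? The transition state comes at 52% of the stretch of the path in which the bonds change. The blind forecast that the transition state would be central holds: judged by how far the bond changes have come, the transition state is central.

How high does that saddle stand? The calculation gives a barrier in electronic energy above the minimum at the reactant end of the path at B3LYP-D3(BJ)/def2-SVP in the gas phase that comes to 31.6 kcal/mol. Beside it stands a barrier in electronic energy above the minimum at the reactant end of the path at ωB97M-V/def2-TZVP//B3LYP-D3(BJ)/def2-SVP in the gas phase that comes to 38.8 kcal/mol. On the height of the saddle, the blind forecast of 33.0 kcal/mol for the barrier in electronic energy above the minimum at the reactant end of the path at B3LYP-D3(BJ)/def2-SVP in the gas phase lies 1.4 kcal/mol over the calculated value and counts as a hit. Concerning the shape of the path, the blind forecast that the path would run in one stage holds: the path runs in one stage.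

Do C2-C7 and C9-O8 change together, or one after the other? The forecast that C9-O8 would change before C2-C7 along the path holds: along the path C2-C7 lags behind C9-O8. Along the same stretch, C9-O8 reaches half of its change at 38% of the stretch of the path in which the bonds change, and C2-C7 reaches half of its change at 61% of that stretch.

What remains of C2-C7 and C9-O8 beyond the saddle? 76% into the stretch of the path in which the bonds change, the electronic energy at B3LYP-D3(BJ)/def2-SVP in the gas phase stands at 23.8 kcal/mol above the minimum at the reactant end of the path; C2-C7 is 2.07 Å long (bond order 0.26), C9-O8 is 2.39 Å long (0.07).

At 76% of that stretch the path is not yet at its end: the energy there lies 32.9 kcal/mol above the minimum at the product end of the path. The step has a reaction energy of -9.1 kcal/mol in electronic energy between the minima at the two ends of the path at B3LYP-D3(BJ)/def2-SVP in the gas phase.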